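`C[C@@H:5]1[C:9](=[O:8])[CH2:2][CH:6]=[C:4]1c1ccccc1F>>C/[CH:5]=[C:4](/c1ccccc1F)[CH:6]=[CH2:2].[C-:9]#[O+:8]`

`C[C@H:5]1[C:9](=[O:8])[CH2:2][CH:6]=[C:4]1C(F)(F)F>>C/[CH:5]=[C:4](/C(F)(F)F)[CH:6]=[CH2:2].[C-:9]#[O+:8]`

The pair shown is made of two reactions of a single class: from left to right as drawn, a cheletropic loss of carbon monoxide from a cyclic ketone to a diene each time.

Same in both reactions: the left-hand side is one molecule, a five-membered ring ketone with a methyl group on the ring, and the right-hand side is two molecules, an open-chain diene and carbon monoxide. Ring atoms, for my own use: C5 carries the methyl group, C9 is the carbonyl carbon with O8, C2 is the methylene carbon, and C6 and C4 are the two carbons of the ring double bond. In the 2-fluorophenyl member and the trifluoromethyl member alike, C5-C9 and C2-C9 break, which leaves C9 and O8 as carbon monoxide. C5-C4 rises to a double bond, C6-C2 rises to a double bond, and C4-C6 drops to a single bond. C9-O8, drawn double on the left-hand side, is the triple bond of carbon monoxide on the right-hand side. The one group that is changed stands on C4: a 2-fluorophenyl group in one member, a trifluoromethyl group in the other. On the left-hand side, C4 is an atom whose bonds change, and it is next to C5, which loses its bond to C9. On the right-hand side, the group is still on C4, now an inner carbon of the diene chain, between C5 and C6.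

Both reaction energies are defined alike: the difference between the separate, relaxed molecules of the two sides, with the left-hand side subtracted; lower means further towards the negative; at 1.0 kcal/mol or less apart, two reaction energies are too close to call; the structures of reactants and products were optimised once, in the gas phase, and both media use them; what is compared throughout is the electronic reaction energy at B3LYP-D3(BJ)/def2-SVP.

In the gas phase the reaction energy of the 2-fluorophenyl member is 32.5 kcal/mol and that of the trifluoromethyl member 30.0 kcal/mol: a difference of 2.5 kcal/mol, and the trifluoromethyl member lies lower.

In a conductor-like polarizable continuum model of acetonitrile, 34.3 kcal/mol is computed as the reaction energy of the 2-fluorophenyl member, 31.7 kcal/mol as that of the trifluoromethyl member: the trifluoromethyl member is lower in reaction energy by 2.6 kcal/mol.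

On paper, the trifluoromethyl member's reaction forwards and the 2-fluorophenyl member's backwards add up to an exchange, whose energy is the trifluoromethyl member's reaction energy less the 2-fluorophenyl member's.

As the medium changes, the 2-fluorophenyl member's reaction energy shifts by +1.8 kcal/mol, the trifluoromethyl member's by +1.7 kcal/mol; with its sign, the difference is -2.5 kcal/mol before and -2.6 kcal/mol after the change, 0.1 kcal/mol apart.

For this class the count runs over 320 pairs, which draw on 264 reactions: 0.4 kcal/mol is the median size of a difference's change, 2.3 kcal/mol that of a reaction energy's shift; in eight pairs out of ten the change is 0.9 kcal/mol or less; of 192 pairs with a lower member in the gas phase, that member is still the lower in the conductor-like model of acetonitrile in 175, the other one in none, and the call is too close in 17; this pair is part of that count.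

If the pair is a new one of this class, take the difference in the conductor-like model of acetonitrile to be its value in the gas phase: within 0.9 kcal/mol of that value eight times out of ten; the ranking is kept in 175 of 192 ranked pairs; the 0.4 kcal/mol of a difference compares with 2.3 kcal/mol for a reaction energy on its own: at least double; agreement between the two settings is counted; the accuracy of the continuum model is a separate matter.

This pair's own difference changes by 0.1 kcal/mol between the two settings, within the rule's 0.9 kcal/mol; and the trifluoromethyl member keeps the lower reaction energy from the gas phase to the conductor-like model of acetonitrile.

How often such an estimate holds was counted on some computed cases of the class; for further cases it may hold less often.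

B3LYP-D3(BJ)/def2-SVP puts the gas-phase reaction energies too high: on the same geometries ωB97M-V/def2-TZVP gives +27.3 kcal/mol for the 2-fluorophenyl member and +25.4 kcal/mol for the trifluoromethyl member.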